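Two bonds have to be made in `[CH:4]#[N+:1][CH2-:5].CC(C)(Cl)[CH:2]=[O:8]>>CC(C)(Cl)[C@@H:2]1[CH:4]=[N:1][CH2:5][O:8]1`: C4-C2, which joins the two partners, and C5-O8, which closes the ring. The labels place these atoms: C4 and C5 belong to one partner, C2 and O8 to the other. In `[CH:4]#[N+:1][CH2-:5]` a single nitrogen, N1, links the two carbons and bears the formal positive charge; C5 is a methylene end with the formal negative charge, and C4 holds one hydrogen and is triply bonded to N1. In `CC(C)(Cl)[CH:2]=[O:8]` C2 is the carbon of the carbonyl group, double-bonded to O8 and attached to a carbon that carries a chlorine and two methyl groups. On the way to the drawn product, C2-O8 drops to a single bond and N1-C4 to a double bond. The chlorine-bearing carbon keeps all its bonds as drawn. The product `CC(C)(Cl)[C@@H]1C=NCO1` holds a five-membered ring.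

As drawn, from left to right, this step is a 1,3-dipolar cycloaddition of a nitrile ylide to a carbonyl group.

The drawing leaves open how high the way is, where on it the transition state stands, and in what order the two new bonds change. Two conventions apply from here on. Unless something else is named, an energy here is an electronic energy at B3LYP-D3(BJ)/def2-SVP in the gas phase and a barrier is counted from the complex of the two partners. The charges are IAO charges and the bond orders are of Wiberg's kind, in the IAO basis.

The atoms to look at are the pairs C4 with C2 and C5 with O8. 1% of the way along the stretch of the path in which the bonds change, the electronic energy at B3LYP-D3(BJ)/def2-SVP in the gas phase lies 0.5 kcal/mol above the complex of the two partners; C4-C2 measures 2.47 Å (bond order 0.15), C5-O8 measures 2.83 Å (0.05).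

How high does the energy climb from the complex of the two partners? The calculation gives a barrier of 2.1 kcal/mol at B3LYP-D3(BJ)/def2-SVP in the gas phase, in electronic energy, above the complex of the two partners. Beside it stands a barrier of 2.6 kcal/mol at ωB97M-V/def2-TZVP//B3LYP-D3(BJ)/def2-SVP in the gas phase, in electronic energy, above the complex of the two partners.

Where on the path does the transition state lie? The transition state lies at 29% of the stretch of the path in which the bonds change. Judged by how far the bond changes have come at the transition state, 23% on average (under 40% early, over 60% late), the transition state is early; the per cent of the stretch says where it lies on the way, which is another measure.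

Of C4-C2 and C5-O8, which has come further at that point? At the transition state, C4-C2 is further along than C5-O8.

Do the two new bonds change together or one after the other? Along the path C4-C2 changes before C5-O8. In numbers, C4-C2 has made half of its change by 39% of the stretch of the path in which the bonds change, and C5-O8 has made half of its change by 65% of that stretch. The path runs in one stage.

The pairs C4 with C2 and C5 with O8 are worth a second look at the close of the stretch. 100% of the way along the stretch of the path in which the bonds change, the electronic energy at B3LYP-D3(BJ)/def2-SVP in the gas phase lies 44.5 kcal/mol below the complex of the two partners; C4-C2 measures 1.52 Å (bond order 0.98), C5-O8 measures 1.59 Å (0.85). From the point at 100% of that stretch the energy has 7.4 kcal/mol yet to fall to the minimum at the product end of the path. The step as a whole comes with a -51.9 kcal/mol reaction energy at B3LYP-D3(BJ)/def2-SVP in the gas phase, in electronic energy, between the minima at the two ends of the path. For steps of this kind the more reliable ωB97M-V/def2-TZVP puts the reaction energy about 7 kcal/mol lower than B3LYP-D3(BJ)/def2-SVP does, which would make it about -59 kcal/mol for this step.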